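At the reactant end of the path stand two separate molecules, with no bond yet between them. The step as drawn is `CC(=O)[CH:8]=[N+:7]=[N-:9].CC(=O)OC[C:6]#[C:2]C>>CC(=O)OC[C:6]1=[C:2](C)[N:9]=[N:7][C@@H:8]1C(C)=O`. In `CC(=O)[CH:8]=[N+:7]=[N-:9]`, C8 carries a hydrogen and an acetyl group and is joined by a double bond to N7, which bears a formal positive charge; N7 is joined in turn to the terminal N9, which bears a formal negative charge. In `CC(=O)OC[C:6]#[C:2]C`, the triple bond C6-C2 has a methyl group on C2 and, on C6, a methylene group linked through oxygen to an acetyl group. As drawn, from left to right, this step is a 1,3-dipolar cycloaddition of a diazo compound to an alkyne.

Reading the two sides of the drawing against each other, C8-C6 and N9-C2 are the two bonds that form, and they close a ring of five atoms: C8, C6, C2, N9 and N7. C8-N7 drops to a single bond. C6-C2 is drawn triple on the left and double on the right. In `CC(=O)OC[C:6]1=[C:2](C)[N:9]=[N:7][C@@H:8]1C(C)=O` the formal charges are gone, C8 is a ring carbon that keeps its hydrogen and its acetyl group, and the methyl group and the ester side chain stay on C2 and C6.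

The drawing leaves three matters open: where along the path the transition state lies, how high it stands, and how far the forming bonds have come there. Each of them needs the calculation, and its terms have to be fixed. The setting, unless another is named: electronic energy, B3LYP-D3(BJ)/def2-SVP, the gas phase, with a barrier measured from the complex of the two partners. Charges are IAO charges and bond orders are Wiberg bond orders in the IAO basis. The path has a single stage.

The atoms to read at the opening of the stretch are the two pairs that must join, C8 with C6 and N9 with C2. 2% of the way along the stretch of the path in which the bonds change, the electronic energy at B3LYP-D3(BJ)/def2-SVP in the gas phase lies 13.9 kcal/mol above the complex of the two partners; C8-C6 measures 2.63 Å (bond order 0.06), N9-C2 measures 2.55 Å (0.06). Where does the transition state lie? The transition state is reached at 34% of the stretch of the path in which the bonds change. How high does it stand? The calculation gives a barrier of 22.1 kcal/mol at B3LYP-D3(BJ)/def2-SVP in the gas phase, in electronic energy, above the complex of the two partners. Beside that value stands a barrier of 23.7 kcal/mol at ωB97M-V/def2-TZVP//B3LYP-D3(BJ)/def2-SVP in the gas phase, in electronic energy, above the complex of the two partners. How far have the two forming bonds come at that saddle point? Early or late is judged here by the bond orders: on average the two forming bonds have come 28% of their way at the transition state (early under 40%, late over 60%), which makes it early; the place on the way, in per cent of the stretch, is a second measure.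

The pairs C8 with C6 and N9 with C2 are once more the atoms to read. 34% of the way along the stretch of the path in which the bonds change, the electronic energy at B3LYP-D3(BJ)/def2-SVP in the gas phase lies 22.1 kcal/mol above the complex of the two partners; C8-C6 measures 2.27 Å (bond order 0.29), N9-C2 measures 2.21 Å (0.29). At 34% of that stretch the path is not yet at its end: the energy there lies 62.8 kcal/mol above the minimum at the product end of the path. The step has a reaction energy of -40.7 kcal/mol at B3LYP-D3(BJ)/def2-SVP in the gas phase, in electronic energy, between the minima at the two ends of the path.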